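How high is the barrier when one ring system has to swing through the plane of another, about a single bond joining nitrogen to carbon? The origin of the energies and geometries is OrbMol v2, a neural network potential. We put two drawings side by side on the board: `C=CCn1c2ccc[n:9][c:6]2[n:5](-[c:7]2[cH:1]ccc3[c:3]2[CH2:8]CCC3)[c:2]1=[O:4]`, molecule A, and `C[C@@H](C(=O)O)[S:20][c:14]1nc2ncc[cH:12][c:19]2[n:11]1-[c:18]1[cH:13]cc(C#N)c2ccc[cH:17][c:16]21`, molecule B. We begin with what they share. In each drawing a five-membered ring containing two nitrogens is fused to a pyridine ring, and one of those nitrogens carries a benzene ring, itself fused to a second six-membered ring. That single bond from nitrogen to benzene ring is the one we follow. In each the step is a biaryl-type turn through the plane. Now we take up the chalk and label the atoms on each side of the bond. Next to the axis of molecule A, C2 bears a carbonyl oxygen, C6 belongs to a fused ring, C1 bears a hydrogen and C3 belongs to a fused ring. Around N11-C18 of molecule B, C16 belongs to a fused ring, C13 bears a hydrogen, C14 bears a sulfur substituent and C19 belongs to a fused ring.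

Then we look further out on the board. The second six-membered ring is saturated in molecule A and aromatic in molecule B, which also has a cyano group on the benzene ring, opposite C18. The pyridine nitrogen N9 is bonded to C6 in molecule A, while in molecule B the pyridine nitrogen is bonded to the other fusion carbon, not to C19. Molecule A has an allyl chain on the other nitrogen of its five-membered ring, and the sulfur of molecule B carries a propanoic acid chain. These molecules differ in more than the groups next to the axis.

We now walk molecule A through its turn, tracking what meets what on each edge. Going through the plane brings C6 of molecule A past C1 and C2 past C3. The angle between the two ring planes of molecule A reads 7° at the saddle, against about 65° in the first minimum and about 75° in the second minimum. The dihedral angle C6-N5-C7-C3 of molecule A measures 172° at the transition state. On the edge where C6 of molecule A faces C1, the closest contact at the transition state is N9···H1 at 1.97 Å. At the saddle point, where C2 of molecule A meets C3, O4···H8 is down to 2.17 Å. We also keep an eye on the frame around the pivot. The angle N5-C7-C3 of molecule A reads 128° at the saddle point, against 119° in the first minimum and 119° in the second minimum. N5-C7 of molecule A reads 1.47 Å at the saddle point, against 1.43 Å in the first minimum and 1.43 Å in the second minimum. Then the energy ledger opens. Gas-phase electronic energy is meant, measured from the starting minimum. For this turn we write down a climb of 21.9 kcal/mol to the saddle point for molecule A. Each barrier comes from one starting conformer only. The turn delivers the same drawing again at its far end. End minus start of molecule A is 0.7 kcal/mol, too little to call one the lower. The potential imitates ωB97M-V with def2-TZVPD.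

Now we repeat the walk with molecule B, edge by edge. Going through the plane brings C14 of molecule B past C13 and C19 past C16. The twist about N11-C18 of molecule B is about 80° in the first minimum, 21° at the saddle point and about 70° in the second minimum. At the saddle point the torsion C14-N11-C18-C16 of molecule B comes to 163°. Where C14 of molecule B passes C13, the nearest approach is S20···H13 at 2.35 Å. Where C19 of molecule B passes C16, H12···H17 closes to 1.77 Å in the transition state. The frame around the pivot gets the same check. The angle N11-C18-C16 of molecule B moves from 119° through 126° at the transition state to 119°. N11-C18 of molecule B keeps the value 1.42 Å from start to end. In the ledger we write beside the first entry a saddle point 29.3 kcal/mol above the start for molecule B. Each molecule has one located transition state here, and more may exist. The far end again carries the drawing we started from. End minus start of molecule B is 0.9 kcal/mol, too little to call one the lower. From molecule A to molecule B the barrier goes up by 7.4 kcal/mol.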